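On the left of `FC(F)(F)[C:2](=[CH2:3])[N-:7][N+:4]#[C:5]C1OCCO1>>FC(F)(F)[C:2]1=[N:7][N:4]=[C:5](C2OCCO2)[CH2:3]1`, a trifluoromethyl group sits on C2, and C2 is double-bonded to the methylene end, C3. C2 is also joined to N7, which bears the formal negative charge. N7 is joined to N4, which bears the formal positive charge and a triple bond to C5. C5 carries a five-membered ring with two oxygens in it, so both ends of the chain have a substituent next to them.

The step drawn here, read from left to right, is a 1,5-electrocyclisation of an N-vinyl nitrile imine.

Across the arrow, the open chain becomes a new five-membered ring holding both nitrogens. The bond that closes it is C5-C3. C2-C3 drops to a single bond, N7-C2 rises to a double bond, and C5-N4 drops to a double bond. N7-N4 is drawn as a single bond on both sides.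

To follow these bonds, by bond order is meant the Wiberg bond order in the IAO basis, by charge the IAO charge, at B3LYP-D3(BJ)/def2-SVP. How close do C5 and C3 come at the saddle point? How far has the new bond got there, and what has happened to the bonds around it?

The optimised saddle point has C5-C3 at 2.37 Å at the transition state, against C5-C3 at 1.50 Å at the product end of the path. The same structure carries a C5-C3 bond order of 0.34 at the transition state, and C5-C3 has made 27% of its change in bond order. Along the carbon side of the chain, the saddle point has a C2-C3 bond order of 1.53 and an N7-C2 bond order of 1.33. On the nitrogen side there is an N7-N4 bond order of 1.34 and a C5-N4 bond order of 2.04. This is an early transition state, and the path has a single stage.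

Does charge pass between the two carbons that are joining up? The calculation puts -0.34 e on C3 at the reactant end of the path and -0.05 e on C5. At the saddle point it puts -0.35 e on C3 at the transition state and 0.02 e on C5.

Now, how high is the climb to that point? Here the level is PBE0-D3(BJ)/def2-SVP//B3LYP-D3(BJ)/def2-SVP in the gas phase, energies are told in electronic energy and a barrier is measured from the reactant at its lowest located minimum, save where something else is named. Ring closure here costs a barrier of 18.6 kcal/mol in electronic energy above the reactant at its lowest located minimum at PBE0-D3(BJ)/def2-SVP//B3LYP-D3(BJ)/def2-SVP in the gas phase.

What happens with a solvent around the molecule? The barrier, counted from the reactant at its lowest located minimum, moves by 0.2 kcal/mol on the way from the gas phase into the SMD (solvation model based on density) continuum model of acetonitrile, at B3LYP-D3(BJ)/def2-SVP, in electronic energy: the two values count as about the same.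

And where does the step end? The closed ring lies at a reaction energy of -41.5 kcal/mol in electronic energy between the reactant and the product, each at its lowest located minimum at PBE0-D3(BJ)/def2-SVP//B3LYP-D3(BJ)/def2-SVP in the gas phase.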